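What the forecaster looks at first is the drawing we now put on the board: `c1ccc([C:5]([CH:6]=[C:10]=[O:3])=[O:1])cc1.C=C[CH:2]=[O:9]>>C=C[C@@H:2]1[O:1][C:5](c2ccccc2)=[CH:6][C:10](=[O:3])[O:9]1`. The step drawn here, read from left to right, is a [4+2] cycloaddition of an alpha-oxoketene with a carbonyl compound to a 1,3-dioxin-4-one. Partner A is `[O:3]=[C:10]=[CH:6][C:5](=[O:1])c1ccccc1`, which bears O1, O3, C5, C6 and C10, and partner B is `C=C[CH:2]=[O:9]`, which bears C2 and O9. Let us read the drawing slowly before we ask about any energy. Two bonds form, O1-C2 and C10-O9. The product as drawn is a six-membered ring. C5 carries the phenyl group, and C2 carries the vinyl group.

The forecaster's eye went straight to the ketene carbon. The forecaster reasoned that C10 would carry a strong partial positive charge between its two cumulated double bonds. O9 was thought to be the best nucleophilic site on offer, and it should attack C10 first. The C10-O9 contact would then be a clearly forming bond at the transition state. The forecaster expected O1-C2 to stay a distant second contact. It reasoned that C2 would turn electron-poor as O9 donates, and that the vinyl group would spread that positive character. The forecaster judged that one bond largely formed and the other barely begun would put the transition state early on the path. For the climb, the forecaster argued that the conjugated array of partner A would need little distortion. It also expected a strongly exothermic step, with two sigma bonds made and a stable ring gained. From these thoughts the forecaster concluded with a definite figure for the barrier above the complex.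

Now we turn to the calculation, and we take the geometry before the energy. The calculation locates a saddle point with a single imaginary frequency of 156i cm-1. We start with the bond that closes at C2, where the optimised structure has O1-C2 measuring 2.24 Å at the transition state. The forecast of 2.45 Å for O1-C2 came out 0.21 Å too long. The new bond at C10 comes next, with C10-O9 measuring 1.97 Å. The forecast of 1.78 Å for C10-O9 came out 0.19 Å too short. For comparison, the drawn product has its counterparts in the computed structure, with O1-C2 measuring 1.43 Å at the product end of the path and C10-O9 measuring 1.38 Å. In the motion across the saddle point, O1-C2 makes up 35% of the stretching of the two forming bonds in the imaginary mode, and C10-O9 makes up 65% of the stretching of the two forming bonds in the imaginary mode.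

How far have the bonds come? By bond order is meant the Wiberg bond order in the IAO basis, by charge the IAO charge, at B3LYP-D3(BJ)/def2-SVP. The two new bonds stand at a bond order of 0.14 for O1-C2 at the transition state and a bond order of 0.28 for C10-O9. Along the chain from O1 to C10 the structure has a bond order of 1.61 for O1-C5, a bond order of 1.19 for C5-C6 and a bond order of 1.46 for C6-C10. Across the aldehyde group we find a bond order of 1.64 for C2-O9. On average the two forming bonds stand at 21% of their change in bond order, and the pair of forming bonds has a synchronicity of 0.67 at the transition state. The blind forecast that the transition state would be early holds: this is an early transition state.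

What passes between the two molecules at this point? Partner B has given up 0.11 e of charge at the transition state, and partner A has taken up 0.11 e of charge at the transition state. Turning to the orbitals, the gap from the HOMO of partner A to the LUMO of partner B at B3LYP-D3(BJ)/def2-SVP, 5.2 eV, and the gap from the HOMO of partner B to the LUMO of partner A at B3LYP-D3(BJ)/def2-SVP, 5.3 eV, are about the same.

Energies are the last thing on our board. What follows is free energy (harmonic, 1 atm) at PBE0-D3(BJ)/def2-SVP on geometries from B3LYP-D3(BJ)/def2-SVP in the gas phase wherever nothing else is named, with each barrier counted from the complex of the two partners. Deforming the first molecule costs an electronic distortion energy of partner A of 14.5 kcal/mol at B3LYP-D3(BJ)/def2-SVP in the gas phase. At this level, partner A needs more distortion than the forecaster expected. The second molecule comes with an electronic distortion energy of partner B of 1.9 kcal/mol at B3LYP-D3(BJ)/def2-SVP in the gas phase. Opposite these stands an electronic interaction energy of -16.6 kcal/mol between the two distorted partners at the transition state at B3LYP-D3(BJ)/def2-SVP in the gas phase. Across the whole step the calculation gives a -20.2 kcal/mol reaction energy in free energy (harmonic, 1 atm) between the minima at the two ends of the path at PBE0-D3(BJ)/def2-SVP//B3LYP-D3(BJ)/def2-SVP in the gas phase. The climb to the saddle point is a barrier in free energy (harmonic, 1 atm) above the complex of the two partners at PBE0-D3(BJ)/def2-SVP//B3LYP-D3(BJ)/def2-SVP in the gas phase that comes to 9.7 kcal/mol. The blind forecast of 13.0 kcal/mol for the barrier in free energy (harmonic, 1 atm) above the complex of the two partners at PBE0-D3(BJ)/def2-SVP//B3LYP-D3(BJ)/def2-SVP in the gas phase came out 3.3 kcal/mol too high.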